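`C=[C:2](C)[C:3](=O)[O:8][C:6](C)=O`

An isopropenyl group sits on the carbonyl carbon C3 and a methyl group on the carbonyl carbon C6, and O8 bridges the two in the anhydride of the reaction `C=[C:2](C)[C:3](=O)[O:8][C:6](C)=O>>C=[C:2](C)[C:6](C)=O.O=[C:3]=[O:8]`. Sorted by what happens to the bonds, this step stands with steps that start from one molecule, from two public data sets, recomputed alike, in which likewise a carbon-carbon bond forms, a carbon-carbon bond breaks, a carbon-oxygen bond breaks and a carbon-oxygen single bond becomes a double bond. The class takes in which changing bonds share an atom and leaves out all else in a structure; in size the members go up to 10 non-hydrogen atoms. The reactant is a mixed anhydride of methacrylic acid and acetic acid, with a carbonyl oxygen on each of C3 and C6. C2, the inner alkene carbon, bears a methylene end through its double bond, a methyl group and the link to C3. In the step, C3-C2 breaks and C6-O8 breaks, which frees C3 and O8 as one unit from the carbon skeleton. C6-C2 forms, and C3-O8 rises to a double bond. At the saddle point the reacting atoms C2, C3, O8 and C6 form a ring of four atoms. In the ketone `C=[C:2](C)[C:6](C)=O` the new C6-C2 bond gives C2 the acyl carbon C6 in place of C3, and C6 bears C2 in place of O8. The other product, `O=[C:3]=[O:8]`, holds C3 double-bonded to O8 and to its carbonyl oxygen. Electronic energies in the gas phase, barriers from the minimum at the reactant end of the path; both levels on geometries from B3LYP-D3(BJ)/def2-SVP. The barrier of this step: 58.5 kcal/mol at B3LYP-D3(BJ)/def2-SVP; 63.0 kcal/mol at ωB97M-V/def2-TZVP; the move, +4.5 kcal/mol. The 107 steps of its class computed alike show +3.0 kcal/mol in the median for that change, eight of ten between +0.7 kcal/mol and +5.0 kcal/mol: this step lies inside that span. A next step of this class computed alike: its barrier at B3LYP-D3(BJ)/def2-SVP plus the class's median, give or take 2.3 kcal/mol, is what to expect at ωB97M-V/def2-TZVP: it held in eight of ten or more of these steps. Left as it stands, this step's 58.5 kcal/mol at B3LYP-D3(BJ)/def2-SVP lies 4.5 kcal/mol from its barrier at ωB97M-V/def2-TZVP; once the median is added the distance is 1.5 kcal/mol (the sum: 61.5 kcal/mol): within the allowance. This step is one of the 107 steps counted.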